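What is the barrier of the step `CC[C@:8]1(c2cccc([N+](=O)[O-])c2)[CH2:2][C:5](=O)[O:9]1>>CC[C:8](c1cccc([N+](=O)[O-])c1)=[CH2:2].O=[C:5]=[O:9]`, and which number counts as that barrier? C8 bears an ethyl group and an aryl ring with a nitro group at the meta position. It is also joined to O9 and to the methylene carbon C2. C5 is joined to C2 and O9 and carries the carbonyl oxygen. The reactant is a lactone with a four-membered ring. Across the arrow, C2-C5 breaks and C8-O9 breaks. C2-C8 rises to a double bond in the alkene, and O9-C5 rises to a double bond in carbon dioxide. The step drawn here, read from left to right, is a loss of carbon dioxide from a beta-lactone ([2+2] cycloreversion to an alkene).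

From the structures one would expect C8-O9 to stretch first and C8 to take on partial positive character. The carboxylate fragment should carry partial negative charge. The forecaster reasoned that the ethyl and aryl groups on C8 would stabilise that character. It thought that the meta nitro group would work against this only mildly. The forecaster expected a barrier below that of an unsubstituted four-membered lactone. The forecaster reasoned that opening the small ring, forming carbon dioxide and conjugating the new double bond with the aryl ring would make the step clearly exothermic. It expected the loss of two sigma bonds for two pi bonds to temper this.

Energies are given in electronic energy at ωB97M-V/def2-TZVP//B3LYP-D3(BJ)/def2-SVP in the gas phase, unless something else is named, and a barrier is counted from the reactant at its lowest located minimum. On that convention the calculation gives a 39.5 kcal/mol barrier in electronic energy above the reactant at its lowest located minimum at ωB97M-V/def2-TZVP//B3LYP-D3(BJ)/def2-SVP in the gas phase. The blind forecast of 33.0 kcal/mol for the barrier in electronic energy above the reactant at its lowest located minimum at ωB97M-V/def2-TZVP//B3LYP-D3(BJ)/def2-SVP in the gas phase was 6.5 kcal/mol too low.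

The answer depends first on the kind of energy. Zero-point energy is the vibrational energy that a molecule keeps even at its lowest vibrational level. With this term included, the step shows a 37.3 kcal/mol barrier in electronic energy with zero-point energy above the reactant at its lowest located minimum at ωB97M-V/def2-TZVP//B3LYP-D3(BJ)/def2-SVP in the gas phase. Enthalpy is the next kind, and here the climb comes out as a 37.7 kcal/mol barrier in enthalpy above the reactant at its lowest located minimum at ωB97M-V/def2-TZVP//B3LYP-D3(BJ)/def2-SVP in the gas phase. The harmonic treatment then brings a 36.5 kcal/mol barrier in free energy (harmonic, 1 atm) above the reactant at its lowest located minimum at ωB97M-V/def2-TZVP//B3LYP-D3(BJ)/def2-SVP in the gas phase. The low modes after Grimme bring a 36.8 kcal/mol barrier in free energy (low modes after Grimme, 1 atm) above the reactant at its lowest located minimum at ωB97M-V/def2-TZVP//B3LYP-D3(BJ)/def2-SVP in the gas phase. Seen as a shift, going from electronic energy to free energy (low modes after Grimme, 1 atm) at B3LYP-D3(BJ)/def2-SVP in the gas phase lowers the barrier, counted from the reactant at its lowest located minimum, by 2.8 kcal/mol. For the other standard state, the two treatments have a 36.5 kcal/mol barrier in free energy (harmonic, 1 M) above the reactant at its lowest located minimum at ωB97M-V/def2-TZVP//B3LYP-D3(BJ)/def2-SVP in the gas phase and a 36.8 kcal/mol barrier in free energy (low modes after Grimme, 1 M) above the reactant at its lowest located minimum at ωB97M-V/def2-TZVP//B3LYP-D3(BJ)/def2-SVP in the gas phase.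

The answer depends next on the starting point of the count. One molecule enters this step, so the two candidates are both minima of the reactant. Counted from the end of the path, the climb is a 38.9 kcal/mol barrier in electronic energy above the minimum at the reactant end of the path at ωB97M-V/def2-TZVP//B3LYP-D3(BJ)/def2-SVP in the gas phase.

That leaves the place where the step leads. The path ends with a -11.0 kcal/mol reaction energy in electronic energy between the minima at the two ends of the path at ωB97M-V/def2-TZVP//B3LYP-D3(BJ)/def2-SVP in the gas phase. The two ends also carry a -13.7 kcal/mol reaction energy in electronic energy between the minima at the two ends of the path at B3LYP-D3(BJ)/def2-SVP in the gas phase. The separated molecules give a -6.7 kcal/mol reaction energy in electronic energy between the separate, relaxed molecules of the two sides at ωB97M-V/def2-TZVP//B3LYP-D3(BJ)/def2-SVP in the gas phase. The blind forecast of -18.0 kcal/mol for the reaction energy in electronic energy between the separate, relaxed molecules of the two sides at ωB97M-V/def2-TZVP//B3LYP-D3(BJ)/def2-SVP in the gas phase was 11.3 kcal/mol too low.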